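What can be read off the drawing, with nothing computed yet? The reaction is `C[CH:1]=[N+:9]=[N-:6].CC(C)(C)OC[C:7]#[CH:4]>>CC(C)(C)OC[C:7]1=[CH:4][N:6]=[N:9][C@H:1]1C`. The diazo carbon C1 carries a methyl group and a hydrogen, C7 of the alkyne carries the tert-butoxymethyl group, and C4 carries a hydrogen. In the second member the diazo compound is `CC(=O)[CH:1]=[N+:9]=[N-:6]`: an acetyl group stands on C1 where the methyl group stood, and the alkyne `[CH:4]#[C:7]COC(C)(C)C` stays as it was. The one change thus sits on an atom that gains a bond: C1-C7 forms, and N6-C4 forms too, closing a five-membered ring.

What can a change on C1 do to the barrier? The forecaster reasoned that the alkyne was unactivated and that the filled orbital of the diazo compound would meet the empty orbital of the alkyne. It expected the methyl group to raise that filled orbital, and it expected the acetyl group to lower it. It expected conjugation with the acetyl group to stabilise the reactant, and it expected part of that stabilisation to be given up on the way to the transition state. The forecaster concluded that the methyl member should have the lower barrier and that a clear gap would separate the two.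

Energies are given in electronic energy at ωB97M-V/def2-TZVP//B3LYP-D3(BJ)/def2-SVP in the gas phase and a barrier is counted from the separated molecules, unless something else is named. On the direction: the blind forecast that the methyl member would have the lower barrier holds: the barrier in electronic energy above the separated molecules at ωB97M-V/def2-TZVP//B3LYP-D3(BJ)/def2-SVP in the gas phase for the acetyl member, 16.4 kcal/mol, is higher than that for the methyl member, 13.7 kcal/mol. The blind forecast of 4.0 kcal/mol for the gap by which the methyl member would lie below the other, both barriers taken in electronic energy above the separated molecules at ωB97M-V/def2-TZVP//B3LYP-D3(BJ)/def2-SVP in the gas phase, came out 1.3 kcal/mol too large, which counts as a hit. What, then, does the change on C1 do to the barrier? The barrier in electronic energy above the separated molecules at ωB97M-V/def2-TZVP//B3LYP-D3(BJ)/def2-SVP in the gas phase of the methyl member lies 2.7 kcal/mol below that of the acetyl member.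

Next, what has to be known about each transition state? By bond order is meant the Wiberg bond order in the IAO basis, by charge the IAO charge, at B3LYP-D3(BJ)/def2-SVP. The place to begin is the carbon that bears the changed group, one end of C1-C7: the charge on C1 at the transition state of the acetyl member, -0.18 e, is more negative than that at the transition state of the methyl member, -0.13 e. And at the other end of that bond? The charge on C7 at the transition state of the methyl member, -0.09 e, is more negative than that at the transition state of the acetyl member, -0.05 e. The remaining forming bond is N6-C4, and at its nitrogen end the charge on N6 at the transition state of the acetyl member, -0.06 e, is more positive than that at the transition state of the methyl member, -0.10 e.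

How evenly do the two bonds form? The synchronicity at the transition state of the acetyl member, 0.99, is larger than that at the transition state of the methyl member, 0.88, and N6-C4 and C1-C7 are about equally far along at the transition state of the acetyl member. What of the progress of the forming bonds, and of C4? The two members are about the same in the mean share of their change in bond order that the two forming bonds have made and the charge on C4, all at the transition state. Where on the path does the saddle point stand? The transition state is early in both members. Where does the step end? The reaction energy in electronic energy between the separate, relaxed molecules of the two sides at ωB97M-V/def2-TZVP//B3LYP-D3(BJ)/def2-SVP in the gas phase for the methyl member, -61.1 kcal/mol, is lower than that for the acetyl member, -52.6 kcal/mol. One check on the barriers remains: the barrier in electronic energy above the separated molecules at B3LYP-D3(BJ)/def2-SVP in the gas phase for the acetyl member, 11.8 kcal/mol, is higher than that for the methyl member, 9.5 kcal/mol.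

Does the charge on N6 go along with the barrier in this pair?

In this pair the lower barrier in electronic energy above the separated molecules at ωB97M-V/def2-TZVP//B3LYP-D3(BJ)/def2-SVP in the gas phase goes with the more negative charge on N6 at the transition state.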